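Let us begin with what stays the same in both reactions, drawn here for one member: `Cl[B-:2](Cl)([CH2:7][CH:4]=[CH2:1])[N+:9](C1OCCO1)=[CH2:6]>>Cl[B:2](Cl)[N:9](C1OCCO1)[CH2:6][CH2:1][CH:4]=[CH2:7]`. We see B2 carrying two chlorines and the allyl chain C7, C4, C1, and we see B2 bonded to N9, which holds the methylene carbon C6 by a double bond. Reading the two sides of the arrow, we find that C1-C6 forms, C7-B2 breaks and N9-C6 drops to a single bond, all in the same step.

One thing differs: the group on N9, tert-butyl in one member and 1,3-dioxolan-2-yl in the other. The bonds that form and break do not touch N9 itself. The change sits on an atom next to both C6 and B2. What does this swap do to the barrier? And what happens at each of the two reacting bonds when we reach the transition state?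

Let us settle the energy convention: the setting, unless another is named: electronic energy, ωB97M-V/def2-TZVP//B3LYP-D3(BJ)/def2-SVP, the gas phase, with a barrier measured from the reactant at its lowest located minimum. Across the pair, from the tert-butyl member to the 1,3-dioxolan-2-yl member the barrier in electronic energy above the reactant at its lowest located minimum at ωB97M-V/def2-TZVP//B3LYP-D3(BJ)/def2-SVP in the gas phase goes down by 4.3 kcal/mol, from 10.5 kcal/mol to 6.2 kcal/mol.

Now we look at the two transition states, and we take the bond that forms, C1-C6, to begin with. In the optimised structures, C1-C6 at the transition state of the tert-butyl member, 1.99 Å, is shorter than that bond at the transition state of the 1,3-dioxolan-2-yl member, 2.07 Å. For what comes next, the bond orders are of Wiberg's kind, in the IAO basis, at B3LYP-D3(BJ)/def2-SVP. On that count, the share of its change in bond order that C1-C6 has made at the transition state of the tert-butyl member, 49%, is larger than that at the transition state of the 1,3-dioxolan-2-yl member, 42%.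

Then we turn to the bond that breaks at boron. The calculation finds that C7-B2 at the transition state of the 1,3-dioxolan-2-yl member, 1.76 Å, is shorter than that bond at the transition state of the tert-butyl member, 1.80 Å. For its progress, C7-B2 has made 27% of its change in bond order at the transition state of the tert-butyl member, and C7-B2 has made 22% of its change in bond order at the transition state of the 1,3-dioxolan-2-yl member.

Which bond is further along within each member? At the transition state of the tert-butyl member, C7-B2 is less advanced than C1-C6, and at the transition state of the 1,3-dioxolan-2-yl member, C1-C6 is further along than C7-B2. And where do the saddle points sit on the path? The transition state is early in both members.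

The step ends with C4-C7 as the double bond and C1-C4 as a single bond, the chain now hanging from C6. Comparing the two ends of the path, the reaction energy in electronic energy between the reactant and the product, each at its lowest located minimum at ωB97M-V/def2-TZVP//B3LYP-D3(BJ)/def2-SVP in the gas phase for the tert-butyl member, -17.4 kcal/mol, is higher than that for the 1,3-dioxolan-2-yl member, -23.8 kcal/mol.

Does the C1-C6 distance at the transition state go along with the barrier in this pair?

In this pair the lower barrier in electronic energy above the reactant at its lowest located minimum at ωB97M-V/def2-TZVP//B3LYP-D3(BJ)/def2-SVP in the gas phase goes with the longer C1-C6 distance at the transition state.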